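Which groups stand on the reacting atoms, and which stand next to them? The reaction as drawn is `C[C@@H](C1CC1)[CH:4]=[O+:1][BH-:9](C)C>>C[C@@H](C1CC1)[CH2:4][O:1][B:9](C)C`. B9 carries two methyl groups besides H9 and O1. C4 carries one hydrogen with no label and is joined to a carbon that bears a methyl group, a cyclopropyl group and a hydrogen of its own. O1 stands between C4 and B9 and bears no other group. The step drawn here, read from left to right, is a hydride shift from boron to carbon in the Lewis adduct of a borane and a carbonyl compound.

What is the molecule on the left? It is a single species in which C4 and O1 are joined by a double bond. O1 carries a formal positive charge, B9 a formal negative charge, and the molecule as a whole is neutral. B9 has four neighbours, C4 has three and O1 has two.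

What is the molecule on the right? No atom in it carries a formal charge. C4 now has four neighbours: O1, the former H9, the hydrogen with no label and the branched carbon. B9 has three: O1 and the two methyl carbons. O1 is linked to C4 and to B9 by single bonds.

Which bonds change as drawn? H9 moves from boron to carbon, between two atoms that are both bonded to O1. H9-C4 forms and B9-H9 breaks, so one bond forms and one breaks. C4-O1 drops to a single bond. The link between O1 and B9 is drawn as a single bond on both sides of the arrow.

What is left untouched? Nothing is added and nothing is lost: both sides hold the same atoms, and the whole change takes place within one molecule. The two methyl groups on boron appear on the right as they do on the left. The same goes for the methyl group and the cyclopropyl group on the carbon next to C4. That neighbouring carbon is a stereocentre, drawn with the same configuration on both sides. The cyclopropyl group is a ring of three carbons, and it is drawn intact in both molecules.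

Counted from the minimum at the reactant end of the path, the energies are electronic, at B3LYP-D3(BJ)/def2-SVP in the gas phase; how far a bond has come is measured by the share made of its change in Wiberg bond order from end to end of the path. The barrier comes to 11.1 kcal/mol, the reaction energy to -45.6 kcal/mol. The saddle point in numbers: H9-C4 1.95 Å (bond order 0.09) and B9-H9 1.25 Å (bond order 0.80).

The 238 steps of its class, computed alike, have a median of 9% for how far the two forming and breaking bonds have come at the saddle point, and eight of ten lie between 5% and 13%; here it is 12% on the mean: this step lies at the upper edge of that span, within a point of its end. Halved at the median of their reaction energies, -37.7 kcal/mol, these steps show a median of 11% at the saddle points of the more downhill half and of 8% in the other half: 3 points apart, the more downhill half the further along, but step by step the tie is weak (a correlation of -0.25 between reaction energy and progress; short of -0.50): in this class the two halves do not part clearly; this step is of the more downhill half. Three classes computed alike, in the order of their median reaction energies, each with that median and with the median of how far the bonds have come at its saddle points: this step's class, 238 steps: -37.7 kcal/mol, 9%; a Diels-Alder reaction of a 2-pyrone with an alkene, 181 steps: -14.4 kcal/mol, 40%; an azide-tetrazole ring closure, 421 steps: +1.0 kcal/mol, 36%. Eight of ten or more of the steps of this step's class keep within 4 points of its median; allow for as much on a next step of the class. At the more reliable ωB97M-V/def2-TZVP the median reaction energy for the Diels-Alder reaction of a 2-pyrone with an alkene would be about -21 kcal/mol in place of -14.4 kcal/mol. At ωB97M-V/def2-TZVP the median reaction energy for the azide-tetrazole ring closure would be about -5 kcal/mol in place of +1.0 kcal/mol, so over half of the steps counted for it are downhill, not uphill.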